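A: The forecaster had the drawing of the step in front of it: `O=[N+]([O-])c1cccc(-[n:1]2[n:7][cH:4][n:3][n:5]2)c1>>O=[N+]([O-])c1cccc([N-:1][N+:7]#[CH:4])c1.[N:3]#[N:5]`. It also had the level, the medium and what was asked, and it saw no number of the calculation. As drawn, from left to right, this step is a loss of dinitrogen from a 2-substituted tetrazole to a nitrile imine.

B: What can be read off that drawing alone?

A: A five-membered ring of four nitrogens and one carbon, joined in the order N1, N7, C4, N3, N5 and back to N1. N1 carries the aryl ring, and the nitro group stands meta to it on that ring. C4 carries a hydrogen. Two ring bonds break, C4-N3 and N1-N5. N3 and N5 leave as a triple-bonded pair. The product side draws a triple bond between C4 and N7 and a formal negative charge on N1.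

B: Where did the forecaster think the cost of all that would lie?

A: The forecaster argued that the cost would come from giving up the stabilisation of the ring and stretching two strong ring bonds at once. It expected the reward, the triple bond of the departing pair, to arrive only past the transition state.

B: And the substituents?

A: The forecaster thought the meta nitro group would shave a little off the barrier through its inductive pull. It expected the hydrogen on C4 to offer the product no stabilisation.

B: Where would that put the saddle point?

A: The forecaster reasoned that the step would be clearly uphill overall. It reasoned that the transition state would then lie past the midpoint, with both breaking bonds already long. The forecaster judged N1-N5 the weaker of the two ring bonds, and it expected that bond to be somewhat further stretched.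

B: Now the calculation. How high is the climb?

A: Energies are given in electronic energy at ωB97M-V/def2-TZVP//B3LYP-D3(BJ)/def2-SVP in the gas phase and a barrier is counted from the minimum at the reactant end of the path, unless something else is named. For the whole step the calculation has an 18.3 kcal/mol reaction energy at ωB97M-V/def2-TZVP//B3LYP-D3(BJ)/def2-SVP in the gas phase, in electronic energy, between the minima at the two ends of the path. The climb itself comes out as a barrier of 46.1 kcal/mol at ωB97M-V/def2-TZVP//B3LYP-D3(BJ)/def2-SVP in the gas phase, in electronic energy, above the minimum at the reactant end of the path. The blind forecast of 41.0 kcal/mol for the barrier in electronic energy above the minimum at the reactant end of the path at ωB97M-V/def2-TZVP//B3LYP-D3(BJ)/def2-SVP in the gas phase came out 5.1 kcal/mol too low.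

B: Take the breaking bonds one at a time, beginning with the carbon-nitrogen bond.

A: The optimised ring has C4-N3 at 1.36 Å at the reactant end of the path, and the saddle point has C4-N3 at 1.77 Å at the transition state. The forecast of 1.95 Å for C4-N3 came out 0.18 Å too long.

B: And the nitrogen-nitrogen bond at the aryl-bearing atom?

A: The optimised ring has N1-N5 at 1.33 Å at the reactant end of the path. The saddle point has N1-N5 at 2.29 Å at the transition state. The forecast of 2.05 Å for N1-N5 came out 0.24 Å too short.

B: Lengths are one measure. What do the bond orders say?

A: Bond orders are Wiberg bond orders in the IAO basis and charges are IAO charges, at B3LYP-D3(BJ)/def2-SVP. The saddle point shows C4-N3 with a bond order of 0.54 at the transition state and N1-N5 with a bond order of 0.25. Inside the two departing fragments the calculation has C4-N7 with a bond order of 1.91 and N5-N3 with a bond order of 2.58.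

B: Does the charge on the aryl-bearing nitrogen move?

A: N1 goes from a charge of 0.15 e on N1 at the reactant end of the path to a charge of -0.19 e on N1 at the transition state.

B: What shape does the path take, and where on it does the saddle point stand?

A: The path runs in two stages through a single transition state, with no minimum between them. Along the path N1-N5 changes before C4-N3. C4-N3 has covered 60% of the way to its product bond order at the transition state, and N1-N5 has covered 80% of the way to its product bond order. On average the two breaking bonds stand at 70% of their change in bond order. The blind forecast that the transition state would be late holds: this is a late transition state.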